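`C=[C:4](C[CH:1]=[C:7](N)N)[NH:6]N`

Two amino groups sit on C7, and a hydrazinyl group, bound through its nitrogen N6, sits on C4, in the step `C=[C:4](C[CH:1]=[C:7](N)N)[NH:6]N>>C=[C:4]1C[CH:1]1[C:7](N)(N)[NH:6]N`. In this step a carbon-carbon bond forms, a carbon-nitrogen bond forms, a carbon-nitrogen bond breaks and a carbon-carbon double bond becomes a single bond; the steps of its class, steps that start from one molecule, taken from two public data sets and computed anew, all share this pattern of bonds between the same elements. In the steps of one class the same bonds change and the same ones share an atom; the members have at most 10 non-hydrogen atoms.

What is the reactant? It is an open chain with no ring. C4 carries a terminal methylene group through a carbon-carbon double bond, and a methylene bridge links C4 to C1. C1 bears one hydrogen and is joined by a second carbon-carbon double bond to C7, which bears no hydrogen. N6 bears one hydrogen and the terminal amino nitrogen of the hydrazinyl group.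

Which bonds change? C4-C1 forms. N6-C4 breaks and N6-C7 forms: the hydrazinyl group passes from C4 to C7. C7-C1 drops to a single bond.

Which atoms make up the ring at the saddle point? C4, C1, C7 and N6 form a ring of four atoms there.

What is new in the product? A three-membered ring now joins C4, C1 and the bridge carbon, and C4 keeps its double bond to the terminal methylene group outside that ring. C7 hangs on C1 and bears both amino groups and the hydrazinyl group, all on single bonds.

Both barriers are electronic energies in the gas phase, counted from the minimum at the reactant end of the path, on geometries from B3LYP-D3(BJ)/def2-SVP. 81.6 kcal/mol at B3LYP/def2-SVP, 79.9 kcal/mol at B3LYP-D3(BJ)/def2-SVP: this step's barrier moves by -1.7 kcal/mol between the two. That move has a median of -0.7 kcal/mol in its class (182 steps computed alike) and runs from -1.8 kcal/mol to +0.2 kcal/mol in eight of ten: this step lies inside that span. The class's median move, -0.7 kcal/mol, is smaller than the allowance, so it is the allowance that counts; what carries over to a next step computed alike is the barrier at B3LYP/def2-SVP plus the class's median, with an allowance of 1.1 kcal/mol, as an estimate of the barrier at B3LYP-D3(BJ)/def2-SVP: eight of ten or more of the counted steps lay inside. 1.7 kcal/mol is this step's miss with nothing added, 1.0 kcal/mol its miss with the median added (81.6 kcal/mol gives 80.9 kcal/mol, against 79.9 kcal/mol at B3LYP-D3(BJ)/def2-SVP); the second is within the allowance. This step belongs to the 182 steps counted.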